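`C[CH:7](C)[O:1][CH2:8][NH:4]C=O`

Let us put the bonds on the board. C7-N4 forms. C7-O1 breaks, and C8-N4 breaks. C8-O1 rises to a double bond. Our starting molecule is `C[CH:7](C)[O:1][CH2:8][NH:4]C=O`: an isopropyl carbon, C7, bound to the ether oxygen O1, then the methylene carbon C8, then the formamide nitrogen N4. What leaves the board at the end is `C[CH:7](C)[NH:4]C=O` together with `[O:1]=[CH2:8]`, so the methylene and its oxygen are cut out of the chain and the isopropyl group is handed across to nitrogen.

At the saddle point the reacting atoms, C7, O1, C8 and N4, form a ring of four atoms. All geometries we talk about, that of the saddle point and those of the minima on both sides, were optimised at B3LYP-D3(BJ)/def2-SVP; every other level is a single point on those geometries.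

Now we need energies, and a convention for them: what follows is electronic energy at B3LYP-D3(BJ)/def2-SVP in the gas phase wherever nothing else is named, with each barrier counted from the minimum at the reactant end of the path.

Here are the questions we leave open for the moment. How high is the climb to this four-membered arrangement? What does the dispersion term do to it? And how does the number differ when we go to the other levels?

We take the shifts before the barriers themselves. We begin with the dispersion term: at B3LYP-D3(BJ)/def2-SVP, in electronic energy, the D3(BJ) dispersion term lowers the barrier, counted from the minimum at the reactant end of the path, by 2.9 kcal/mol. Next we turn to another level with another basis set: in electronic energy in the gas phase, the change from B3LYP-D3(BJ)/def2-SVP to M06-2X/def2-TZVP//B3LYP-D3(BJ)/def2-SVP raises the barrier, counted from the minimum at the reactant end of the path, by 6.1 kcal/mol. Then the remaining one: in electronic energy in the gas phase, the change from B3LYP-D3(BJ)/def2-SVP to ωB97M-V/def2-TZVP//B3LYP-D3(BJ)/def2-SVP raises the barrier, counted from the minimum at the reactant end of the path, by 3.6 kcal/mol.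

With the shifts written down, we fill in the barriers in the same order. At the geometry's own level the calculation finds a 76.9 kcal/mol barrier in electronic energy above the minimum at the reactant end of the path at B3LYP-D3(BJ)/def2-SVP in the gas phase. With the dispersion term left out we have a 79.8 kcal/mol barrier in electronic energy above the minimum at the reactant end of the path at B3LYP/def2-SVP//B3LYP-D3(BJ)/def2-SVP in the gas phase. The next entry on the board is an 82.9 kcal/mol barrier in electronic energy above the minimum at the reactant end of the path at M06-2X/def2-TZVP//B3LYP-D3(BJ)/def2-SVP in the gas phase. The column closes with an 80.5 kcal/mol barrier in electronic energy above the minimum at the reactant end of the path at ωB97M-V/def2-TZVP//B3LYP-D3(BJ)/def2-SVP in the gas phase.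

What about the two ends of the path, reactant against formamide plus formaldehyde? For the geometry's own level we write an 11.5 kcal/mol reaction energy in electronic energy between the minima at the two ends of the path at B3LYP-D3(BJ)/def2-SVP in the gas phase. Beside it goes a 12.4 kcal/mol reaction energy in electronic energy between the minima at the two ends of the path at B3LYP/def2-SVP//B3LYP-D3(BJ)/def2-SVP in the gas phase. Then comes a 13.4 kcal/mol reaction energy in electronic energy between the minima at the two ends of the path at M06-2X/def2-TZVP//B3LYP-D3(BJ)/def2-SVP in the gas phase. The final line of the board is a 12.1 kcal/mol reaction energy in electronic energy between the minima at the two ends of the path at ωB97M-V/def2-TZVP//B3LYP-D3(BJ)/def2-SVP in the gas phase.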